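The reactant side holds a single chain: a formamide whose nitrogen carries a propargyl group ending in a terminal alkyne. The whole change is `[O:8]=[CH:7][NH:3][CH2:6][C:2]#[CH:4]>>[H]/[N:3]=[CH:7]/[O:8][CH:4]=[C:2]=[CH2:6]`. As drawn, the product is an allenyl formimidate. One bond forms, O8-C4, and one bond breaks, N3-C6; the reacting atoms form a ring of six atoms at the transition state.

Reactant end of the path, transition state, product end: in that order, the labelled atoms' IAO charges, at B3LYP-D3(BJ)/def2-SVP, in e: C4 -0.22, -0.06, 0.00; C2 -0.04, -0.29, -0.01; C6 -0.16, -0.12, -0.30; N3 -0.32, -0.37, -0.47; C7 0.31, 0.28, 0.22; O8 -0.46, -0.29, -0.29. C2 is the inner alkyne carbon of the drawing, placed between the methylene carbon C6 and the terminal carbon C4, and it ends as the central carbon of the allene; C2 is more negative at the transition state than at either end of the path: by 0.25 e than at the reactant end, by 0.28 e than at the product end. O8 is the formyl oxygen and C4 the terminal alkyne carbon that it meets, and the two largest shifts toward positive charge among the labelled atoms on the way to the transition state are O8's and C4's: 0.17 e and 0.16 e.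

Once more in the order reactant end of the path, transition state, product end, the bonds that change have these Wiberg orders (IAO basis, at B3LYP-D3(BJ)/def2-SVP): O8-C4 0.00, 0.81, 0.99; N3-C6 0.98, 0.52, 0.02; C2-C4 2.89, 1.97, 1.86; C6-C2 1.05, 1.42, 1.97; C7-N3 1.23, 1.65, 1.89; O8-C7 1.75, 1.28, 1.06. The new link O8-C4 joins the two ends of the chain, while N3-C6 is the link from the amide nitrogen to the methylene group; of the bonds that form or break, O8-C4, which forms, has come furthest at the transition state, 81% of its change in bond order, and N3-C6, which breaks, least, 48%. A synchronicity of 1 would mean that the bonds that form or break (O8-C4 and N3-C6) have all gone through the same share of their change in bond order at the transition state; it is 0.74, and the bonds that only change their order are not counted in it. The Wiberg orders of an atom's own changing bonds, summed at the reactant end of the path, then at the transition state, then at the product end: C2 (C2-C4 and C6-C2): 3.94, 3.39, 3.83, with its lowest value at the transition state; O8 (O8-C4 and O8-C7): 1.75, 2.09, 2.05, with a value at the transition state that is neither its lowest nor its highest by as much as 0.10; C4 (O8-C4 and C2-C4): 2.89, 2.78, 2.85, with a value at the transition state that is neither its lowest nor its highest by as much as 0.10. Of every 100 labelled atoms, in the steps computed for this set as this one was, that have two or more changing bonds and are more negative at the transition state than at either end of the path, the sum of these bonds' orders is lowest at the transition state, by 0.10 or more against both ends, in 95, neither lowest nor highest by that much in 5, and highest in 0; C2 is one of the 95 with the lowest sum at the transition state. For this passage from the propargyl amide to the allenyl imidate the calculation finds a barrier of 49.8 kcal/mol in electronic energy above the minimum at the reactant end of the path at ωB97M-V/def2-TZVP//B3LYP-D3(BJ)/def2-SVP in the gas phase.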